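How far along its path does the saddle point of this step lie, and does the step go with its class in that respect?

At the reactant end of the path, before any bond has started to change, there are two separate molecules, and the step as a whole runs `C[N-:5][N+:9]#[C:7]C(F)(F)F.CS[C:8]#[CH:6]>>CS[c:8]1[c:7](C(F)(F)F)[n:9][n:5](C)[cH:6]1`. As drawn, from left to right, this step is a 1,3-dipolar cycloaddition of a nitrile imine to an alkyne.

The nitrile imine is `C[N-:5][N+:9]#[C:7]C(F)(F)F`. Its reacting chain runs N5, N9, C7: N5 carries the formal negative charge, N9 carries the formal positive charge, and C7 is joined to N9 by a drawn triple bond. A methyl group sits on N5 and a trifluoromethyl group on C7, so both ends of the chain bear a substituent, while the central N9 bears none. The alkyne is `CS[C:8]#[CH:6]`. Its two carbons, C8 and C6, are joined by a drawn triple bond. C8 bears a methylthio group, bonded through sulfur, and C6 is the terminal carbon with its one hydrogen.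

The labels say which end meets which. C7, the carbon with the trifluoromethyl group, meets C8, the carbon with the sulfur: C7-C8 forms. N5, the nitrogen with the methyl group, meets C6, the carbon with the hydrogen: N5-C6 forms. These are the two new bonds, and no bond breaks.

The product is `CS[c:8]1[c:7](C(F)(F)F)[n:9][n:5](C)[cH:6]1`, a pyrazole. Reading round its ring from C8 gives C7, N9, N5, C6 and back to C8. Every group stays on its atom: the methylthio group on C8, the trifluoromethyl group on C7, the methyl group on N5, the hydrogen on C6. The trifluoromethyl and methylthio groups therefore stand on neighbouring ring atoms, and N9 carries no group. The formal charges on N5 and N9 are gone in the drawn product. C7-N9 and C8-C6, drawn as triple bonds at the reactant end, are ring bonds in the product, and N9-N5 remains as the link between the two nitrogens.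

At the saddle point the five reacting atoms C7, C8, C6, N5 and N9 form a ring. How far have C7-C8 and N5-C6 come at that point?

At B3LYP-D3(BJ)/def2-SVP in the gas phase: electronic energies, counted from the complex of the two partners; a bond's progress is the share made of its change in Wiberg bond order between the path's two ends. This step's barrier is 8.3 kcal/mol and its reaction energy -109.3 kcal/mol. At the saddle point C7-C8 measures 2.41 Å (bond order 0.20) and N5-C6 measures 2.36 Å (bond order 0.20). There the two forming bonds have come 16% of their way on the mean; in its class, 149 steps computed alike, the median is 15% and eight of ten lie between 13% and 17%: this step lies at the upper edge of that span, within a point of its end. These steps split at their median reaction energy, -107.9 kcal/mol: the more downhill half has its saddle points at a median of 14%, the other half at 16%: 2 points apart, the more downhill half the less far along, but step by step the tie is weak (a correlation of +0.44 between reaction energy and progress; under +0.50): in this class the two halves do not part clearly; this step is of the more downhill half. Its class beside two others computed alike, in the order of their median reaction energies; each gives that median and the median of how far the bonds have come at the saddle points: this step's own class, 149 steps: -107.9 kcal/mol, 15%; 209 steps of the kind a four-electron ring opening of a 2H-oxete: -27.6 kcal/mol, 48%; 284 steps of the kind a four-electron ring opening of a 1-azetine: -6.2 kcal/mol, 46%. Within 2 points of the median of this step's class: there lie eight of ten or more of its steps, and so much a next step of the class has to allow for.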